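The forecaster saw the two drawn structures, the list of bonds that change, and the method and medium to be used; it saw no energy, no distance and no bond order. The reactant is `C#[C:5][N+:9](C)([O-:2])[C:1](C)=O`. Its nitrogen N9 carries four substituents: the oxide oxygen O2, the alkynyl carbon C5, a methyl group and the acetyl carbon C1. N9 bears a formal positive charge and O2 a formal negative one. The product is `C#[C:5][O:2][N:9](C)[C:1](C)=O`, in which neither atom carries a formal charge. Between the two structures O2-C5 forms and N9-C5 breaks, while the nitrogen-oxygen bond stays in place. The carbon C5 therefore moves from one end of that bond to the other, and the three atoms O2, C5 and N9 make up a three-membered ring at the saddle point.

The forecaster reasoned that turning a charge-separated reactant into a neutral product should release energy. It thought that the migrating carbon, being linear and part of a triple bond, could bridge the two heteroatoms as it slides across. The forecaster argued that the pi system of the alkyne would take up some electron density from the oxide oxygen during the shift. A saturated carbon was expected to manage such bridging with greater difficulty. The forecaster concluded that the barrier should be of middling height, neither easy nor prohibitive. It reasoned that the acetyl group would draw density from the nitrogen, that this would weaken the bond to be broken, and that the barrier should come down somewhat as a result. The methyl group was expected to matter hardly at all. On the geometry, the forecaster reasoned that the breaking bond would have to stretch somewhat before the oxygen could start to bond. It expected both bonds of the ring to the migrating carbon to be long at the saddle point, the forming one longer than the breaking one. Since the step should release energy, the forecaster expected the transition state to lie early on the path.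

The calculation locates one saddle point for the shift, with a single imaginary frequency of 390i cm-1, and the path has a single stage. The geometry comes before the energy. For the new bond the calculation gives an O2-C5 distance of 1.66 Å at the transition state, against an O2-C5 distance of 1.31 Å at the product end of the path. On this distance, the blind forecast of 1.95 Å for O2-C5 at the transition state came out 0.29 Å too long. For the old bond the calculation gives an N9-C5 distance of 1.41 Å at the reactant end of the path and then an N9-C5 distance of 1.40 Å at the transition state. On this distance, the forecast of 1.80 Å for N9-C5 came out 0.40 Å too long. The motion across the saddle point can be divided between the two bonds: of the stretching of the two forming and breaking bonds in the imaginary mode, O2-C5 makes up 97%.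

How far each bond has come is a question for the bond orders; by bond order is meant the Wiberg bond order in the IAO basis, by charge the IAO charge, at B3LYP-D3(BJ)/def2-SVP. The calculation gives O2-C5 with a bond order of 0.51 at the transition state and N9-C5 with a bond order of 0.90. Expressed as progress, O2-C5 has made 41% of its change in bond order, whereas N9-C5 has made 10% of its change in bond order. As for the sequence, along the path N9-C5 lags behind O2-C5. The forecaster's guess that the breaking bond would have to stretch before the oxygen could start to bond does not hold. The charges describe the same stretch of the path. On the oxygen the calculation gives O2 with a charge of -0.62 e at the reactant end of the path and O2 with a charge of -0.41 e at the transition state. On the nitrogen it gives N9 with a charge of 0.25 e at the reactant end of the path and N9 with a charge of 0.16 e at the transition state. Averaged over the pair of bonds, the two forming and breaking bonds have made 25% of their change in bond order on average. On the position of the saddle point, the blind forecast that the transition state would be early holds: this is an early transition state.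

The energies remain, and their convention is stated once: barriers are counted from the minimum at the reactant end of the path; unless something else is named they are given in electronic energy, in the gas phase, at ωB97M-V/def2-TZVP//B3LYP-D3(BJ)/def2-SVP. For the step from end to end the calculation gives a -35.1 kcal/mol reaction energy in electronic energy between the minima at the two ends of the path at ωB97M-V/def2-TZVP//B3LYP-D3(BJ)/def2-SVP in the gas phase. For the climb to the saddle point it gives a barrier in electronic energy above the minimum at the reactant end of the path at ωB97M-V/def2-TZVP//B3LYP-D3(BJ)/def2-SVP in the gas phase that comes to 18.3 kcal/mol. On the barrier, the blind forecast of 32.0 kcal/mol for the barrier in electronic energy above the minimum at the reactant end of the path at ωB97M-V/def2-TZVP//B3LYP-D3(BJ)/def2-SVP in the gas phase came out 13.7 kcal/mol too high.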